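Notes on this step: `CCOC(=O)[N-:9]/[N+:8](C)=[N:3]/C.Cl[C:5]#[CH:4]>>CCOC(=O)[N:9]1[N:8](C)[N:3](C)[CH:4]=[C:5]1Cl`.

The forecaster pictured the chain of three nitrogens as electron rich at both ends, with N9 the richer end despite its ester group. The step drawn here, read from left to right, is a 1,3-dipolar cycloaddition of an azimine to an alkyne. Partner A is `CCOC(=O)[N-:9]/[N+:8](C)=[N:3]/C`, which bears N3, N8 and N9, and partner B is `[CH:4]#[C:5]Cl`, which bears C4 and C5. Reading the drawing: N9 carries the ester group, N8 and N3 carry one methyl group each, C5 carries the chlorine and C4 a hydrogen. Two new bonds form, N3-C4 and N9-C5, and the product is a five-membered ring in which N9 is joined to N8, N8 to N3, and C4 to C5 by a double bond.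

The forecaster reasoned that donation from partner A into partner B should dominate. It reasoned that the chlorine would make C5 the more electrophilic alkyne carbon by induction. The forecaster expected N9-C5 to be clearly the shorter of the two new bonds at the transition state, and it expected N3-C4 to remain the longer one. It judged that difference moderate, since both ends of the dipole should be nucleophilic and the alkyne should be only weakly polarized.

For the height of the climb, the forecaster argued that the dipole should be a reactive one and that a halogen on the alkyne should activate it modestly. The barrier was thought to stay clear of zero, since the dipole would have to bend and lose delocalization. The forecaster assumed a strongly exothermic ring closure, and it reasoned that the fragments should still stand apart at the transition state with little rehybridization. That should make the transition state an early one.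

Now to the calculation, geometry first. The transition state is a ring of five atoms. The optimised structure has an N3-C4 distance of 2.10 Å at the transition state. The forecast of 2.45 Å for N3-C4 is 0.35 Å longer than the calculated value. The other new bond comes with an N9-C5 distance of 2.30 Å. The forecast of 2.15 Å for N9-C5 is 0.15 Å shorter than the calculated value and counts as a hit. But the guess that N9-C5 would be the shorter of the two new bonds does not hold: N3-C4 is the shorter one. For comparison, the finished ring has an N3-C4 distance of 1.40 Å at the product end of the path and an N9-C5 distance of 1.44 Å.

Lengths alone leave the electronic side open, so bond orders come next. By bond order is meant the Wiberg bond order in the IAO basis, by charge the IAO charge, at B3LYP-D3(BJ)/def2-SVP. The saddle point carries N3-C4 with a bond order of 0.35 at the transition state and N9-C5 with a bond order of 0.24. The bonds of the nitrogen chain and the alkyne stand at N3-N8 with a bond order of 1.36, N9-N8 with a bond order of 1.26 and C4-C5 with a bond order of 2.46. N3-C4 stands at 30% of its change in bond order, and N9-C5 stands at 24% of its change in bond order. The two forming bonds have made 27% of their change in bond order on average. Along the path the bonds change in one stage. On where this saddle point sits: the blind forecast that the transition state would be early holds: this is an early transition state.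

Between the partners, partner A has given up 0.05 e of charge at the transition state, and partner B has taken up 0.05 e of charge at the transition state. For the frontier orbitals, the gap from the HOMO of partner B to the LUMO of partner A at B3LYP-D3(BJ)/def2-SVP, 5.9 eV, is smaller than the gap from the HOMO of partner A to the LUMO of partner B at B3LYP-D3(BJ)/def2-SVP, 7.3 eV.

Energies last. The level is ωB97M-V/def2-TZVP//B3LYP-D3(BJ)/def2-SVP in the gas phase and the energies are given in electronic energy, unless something else is named; a barrier is counted from the separated molecules. For the whole step the calculation has a reaction energy in electronic energy between the separate, relaxed molecules of the two sides at ωB97M-V/def2-TZVP//B3LYP-D3(BJ)/def2-SVP in the gas phase that comes to -65.1 kcal/mol. Split into its parts, the 8.2 kcal/mol of electronic energy to distort partner A, the 11.8 kcal/mol of electronic energy to distort partner B and the electronic interaction energy of -13.5 kcal/mol between them add up to the barrier of 6.5 kcal/mol in electronic energy above the separated molecules at B3LYP-D3(BJ)/def2-SVP in the gas phase. The reference height of the climb is an 11.8 kcal/mol barrier in electronic energy above the separated molecules at ωB97M-V/def2-TZVP//B3LYP-D3(BJ)/def2-SVP in the gas phase. The blind forecast of 14.0 kcal/mol for the barrier in electronic energy above the separated molecules at ωB97M-V/def2-TZVP//B3LYP-D3(BJ)/def2-SVP in the gas phase lies 2.2 kcal/mol over the calculated value.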